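Question: how high is the barrier of the step `O=[C:1]=[CH2:5].c1coc([C:3]#[CH:7])c1>>O=[C:1]1[CH2:5][CH:7]=[C:3]1c1ccco1`, and what does that number depend on?

As drawn, C1 is the central carbon of the ketene; it carries the oxygen and is double-bonded to the methylene end C5. In the alkyne, C7 carries a hydrogen. C3 carries the furan ring, attached at the ring carbon next to the ring oxygen. C5-C7 and C1-C3 are the two bonds that form. C5-C1 drops to a single bond, and the triple bond between C3 and C7 becomes a double bond. The drawn product holds a four-membered ring.

As drawn, from left to right, this step is a [2+2] cycloaddition of a ketene with an alkyne to a cyclobutenone.

The forecaster reasoned that the furan ring should make the alkyne more nucleophilic and, mistakenly, that the ring should stabilise positive character on C3 as C1 bonds to it; an electrophile bonding to C3 leaves that character on C7, which does not carry the furan ring. On the forecaster's premise, the furan ring was expected to bring the barrier down against an unsubstituted alkyne, but the forecaster judged that adding a ketene across a triple bond would still demand distortion. For the reaction energy, the forecaster reasoned that turning two pi bonds into two sigma bonds should outweigh the cost of closing the four-membered ring and of losing the ketene's cumulated bonds. It thought that conjugation between the furan ring and the new ring double bond should add to the gain.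

Now to the height of the saddle point. What follows is electronic energy at ωB97M-V/def2-TZVP on geometries from B3LYP-D3(BJ)/def2-SVP in the gas phase wherever nothing else is named, with each barrier counted from the separated molecules. The calculation arrives at a barrier in electronic energy above the separated molecules at ωB97M-V/def2-TZVP//B3LYP-D3(BJ)/def2-SVP in the gas phase that comes to 31.2 kcal/mol. The blind forecast of 27.0 kcal/mol for the barrier in electronic energy above the separated molecules at ωB97M-V/def2-TZVP//B3LYP-D3(BJ)/def2-SVP in the gas phase was 4.2 kcal/mol too low.

The vibrations come in step by step. Zero-point energy brings the step to a barrier in electronic energy with zero-point energy above the separated molecules at ωB97M-V/def2-TZVP//B3LYP-D3(BJ)/def2-SVP in the gas phase that comes to 32.8 kcal/mol. Going from electronic energy to electronic energy with zero-point energy at B3LYP-D3(BJ)/def2-SVP in the gas phase raises the barrier, counted from the separated molecules, by 1.6 kcal/mol. Enthalpy is the next kind of energy, with a barrier in enthalpy above the separated molecules at ωB97M-V/def2-TZVP//B3LYP-D3(BJ)/def2-SVP in the gas phase that comes to 32.0 kcal/mol. Going from electronic energy to enthalpy at B3LYP-D3(BJ)/def2-SVP in the gas phase moves the barrier, counted from the separated molecules, by 0.8 kcal/mol, which counts as about the same.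

Free energy is the next kind again, and here the step shows a barrier in free energy (harmonic, 1 atm) above the separated molecules at ωB97M-V/def2-TZVP//B3LYP-D3(BJ)/def2-SVP in the gas phase that comes to 44.0 kcal/mol. Going from electronic energy to free energy (harmonic, 1 atm) at B3LYP-D3(BJ)/def2-SVP in the gas phase raises the barrier, counted from the separated molecules, by 12.8 kcal/mol.

The treatment of low modes after Grimme gives each vibration an entropy between that of a harmonic oscillator and that of a free rotor, the closer to the rotor the softer the vibration, while zero-point energy and enthalpy stay harmonic. With this treatment the step has a barrier in free energy (low modes after Grimme, 1 atm) above the separated molecules at ωB97M-V/def2-TZVP//B3LYP-D3(BJ)/def2-SVP in the gas phase that comes to 44.4 kcal/mol. Going from electronic energy to free energy (low modes after Grimme, 1 atm) at B3LYP-D3(BJ)/def2-SVP in the gas phase raises the barrier, counted from the separated molecules, by 13.2 kcal/mol.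

The standard state is the remaining choice. The harmonic treatment then yields a barrier in free energy (harmonic, 1 M) above the separated molecules at ωB97M-V/def2-TZVP//B3LYP-D3(BJ)/def2-SVP in the gas phase that comes to 42.1 kcal/mol. The treatment after Grimme yields a barrier in free energy (low modes after Grimme, 1 M) above the separated molecules at ωB97M-V/def2-TZVP//B3LYP-D3(BJ)/def2-SVP in the gas phase that comes to 42.5 kcal/mol.

The step ends at `O=[C:1]1[CH2:5][CH:7]=[C:3]1c1ccco1`, with the furan ring on C3 of the new ring. The two sides show a reaction energy in electronic energy between the separate, relaxed molecules of the two sides at ωB97M-V/def2-TZVP//B3LYP-D3(BJ)/def2-SVP in the gas phase that comes to -41.1 kcal/mol. The blind forecast of -42.0 kcal/mol for the reaction energy in electronic energy between the separate, relaxed molecules of the two sides at ωB97M-V/def2-TZVP//B3LYP-D3(BJ)/def2-SVP in the gas phase was 0.9 kcal/mol too low, which counts as a hit. The path has a reaction energy in electronic energy between the minima at the two ends of the path at ωB97M-V/def2-TZVP//B3LYP-D3(BJ)/def2-SVP in the gas phase that comes to -38.0 kcal/mol. Its ends also show a reaction energy in electronic energy between the minima at the two ends of the path at B3LYP-D3(BJ)/def2-SVP in the gas phase that comes to -40.2 kcal/mol.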